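`C[C:3](=O)[O:1]/[CH:8]=[CH:5]\[CH:6]=[N:9]\c1cccc(Cl)c1>>C[C:3](=O)[N:9](c1cccc(Cl)c1)/[CH:6]=[CH:5]\[CH:8]=[O:1]`

`C[C:3](=O)[O:1]/[CH:8]=[CH:5]\[CH:6]=[N:9]\CC#N>>C[C:3](=O)[N:9](CC#N)/[CH:6]=[CH:5]\[CH:8]=[O:1]`

The two reactions shown share their class: either one, taken from left to right as drawn, is a 1,5-shift of an acyl group from oxygen to nitrogen.

Both reactions share one chain of atoms, O1, C8, C5, C6 and N9 in that sequence, and one acetyl group with its carbonyl carbon C3. On the left-hand side of the 3-chlorophenyl member and of the cyanomethyl member, C3 is bound to O1, and the acetyl group and O1 make up an ester whose oxygen stands on C8. C8 is double-bonded to C5, C5 is single-bonded to C6, and C6 is double-bonded to N9, the nitrogen of an imine. The right-hand side of each member is an amide at N9 whose chain ends in an aldehyde group at C8. N9-C3 is the new bond on that side, and O1-C3 is lost. C6-C5 and C8-O1 each rise to a double bond; N9-C6 and C5-C8 each drop to a single bond. The one changed group is the substituent on N9. In the 3-chlorophenyl member it is a benzene ring bound through a ring carbon, with chlorine meta to that carbon; in the cyanomethyl member it is a methylene carbon bearing a cyano group. On both sides of both reactions this group stands directly on N9, an atom whose bonds change, and the chlorine and the cyano group stand further off.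

The level B3LYP-D3(BJ)/def2-SVP and electronic energy are common to the four reaction energies; which member has the lower, that is the more negative, reaction energy is said only for differences above 1.0 kcal/mol; right-hand side less left-hand side, taken between the reactant and the product, each at its lowest located minimum: that is either member's reaction energy; in the solvent model no structure is relaxed again: reactants and products stand as optimised in the gas phase. The reaction energies in the gas phase are -1.5 kcal/mol (the 3-chlorophenyl member) and -5.3 kcal/mol (the cyanomethyl member); the difference comes to 3.8 kcal/mol, and the lower value belongs to the cyanomethyl member. Taken in a conductor-like polarizable continuum model of toluene, the reaction energy is -3.6 kcal/mol in the 3-chlorophenyl member's case and -5.3 kcal/mol in the cyanomethyl member's: a difference of 1.7 kcal/mol, and the cyanomethyl member lies lower. The cyanomethyl member's reaction energy less the 3-chlorophenyl member's equals the energy of an exchange on paper, in which the cyanomethyl member's reaction runs forwards and the 3-chlorophenyl member's backwards. On going from the gas phase to the conductor-like model of toluene the reaction energy of the 3-chlorophenyl member shifts by -2.1 kcal/mol, the one of the cyanomethyl member by 0.0 kcal/mol; the difference was -3.8 kcal/mol and becomes -1.7 kcal/mol: a change of 2.1 kcal/mol. In this class, where 169 pairs of 148 reactions are counted, signs aside, the median is 1.0 kcal/mol for a reaction energy's shift and 0.6 kcal/mol for a difference's change, and 1.2 kcal/mol bounds the change in eight pairs out of ten; of 108 pairs with a lower member in the gas phase, that member is still the lower in the conductor-like model of toluene in 95, the other one in none, and the call is too close in 13; the pairs counted for the class include this pair. If a pair is a new one of this class, carry the difference in the gas phase over unchanged; eight times out of ten the difference in the conductor-like model of toluene lies within 1.2 kcal/mol of that; in 95 of the 108 ranked pairs the lower member stays the same; for a single reaction energy the median shift is 1.0 kcal/mol: above a difference's 0.6 kcal/mol, yet under twice that; the accuracy of the continuum model is not what these counts test. This pair's own difference changes by 2.1 kcal/mol between the two settings, outside the rule's 1.2 kcal/mol; the cyanomethyl member stays the lower member, in the gas phase and in the conductor-like model of toluene.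

How often such an estimate holds was counted on some computed cases of the class; for further cases it may hold less often.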